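In the reaction `COC(=O)c1ccc([C@H:3]2[CH:7]=[CH:8][CH2:1][O:6][S@:5]2=O)cc1>>COC(=O)c1ccc(/[CH:3]=[CH:7]/[CH:8]=[CH2:1])cc1.O=[S:5]=[O:6]`, an aryl ring carrying a methyl ester para to its point of attachment sits on C3, which also bears one hydrogen and is bonded to the sulfur S5.

As drawn, from left to right, this step is a retro-hetero-Diels-Alder loss of sulfur dioxide from a sultine to a diene.

The reactant, the sultine `COC(=O)c1ccc([C@H:3]2[CH:7]=[CH:8][CH2:1][O:6][S@:5]2=O)cc1`, holds a ring of six atoms: C3, C7, C8, C1, O6 and S5. C7 and C8 each bear one hydrogen and are joined by the one carbon-carbon double bond of the ring. C1 is a methylene group that links C8 to O6. Within the ring, S5 is bonded to C3 and to O6, and outside the ring it carries a further oxygen through a double bond. C3 and S5 are both stereocentres in the sultine as drawn, and the products hold no stereocentre.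

The product side consists of two separate molecules. The diene `[CH2:1]=[CH:8]/[CH:7]=[CH:3]/c1ccc(C(=O)OC)cc1` is an open chain of the four carbons C3, C7, C8 and C1, with the aryl ring on C3 and a terminal methylene group at C1, and its C3-C7 double bond is drawn trans. The second molecule is sulfur dioxide, `O=[S:5]=[O:6]`, in which S5 bears O6 and the oxygen that was outside the ring.

Two bonds break: C3-S5 breaks, and C1-O6 breaks. C3-C7 rises to a double bond, and C8-C1 rises to a double bond. C7-C8 drops to a single bond. O6-S5 rises to a double bond.

Each reaction energy is taken between the separate, relaxed molecules of the two sides; the geometries come from B3LYP-D3(BJ)/def2-SVP and stay the same at both levels; the energies are electronic, in the gas phase. From B3LYP-D3(BJ)/def2-SVP to B3LYP-D3(BJ)/def2-TZVP this step's reaction energy goes from 11.4 kcal/mol to 0.1 kcal/mol; that is a shift of -11.3 kcal/mol. Within the class, over 326 counted steps, the median shift is -10.8 kcal/mol, with eight of ten between -11.6 kcal/mol and -10.1 kcal/mol; this step is among those counted and lies inside that span. On a further step of the class, the estimate of the reaction energy at B3LYP-D3(BJ)/def2-TZVP is the value at B3LYP-D3(BJ)/def2-SVP less 10.8 kcal/mol, allowing 0.8 kcal/mol (how far the span above reaches from its median); what the margin covers is the shift's spread among the counted steps, not the error of either level. Worked on this step, 11.4 kcal/mol less 10.8 kcal/mol makes 0.6 kcal/mol; at B3LYP-D3(BJ)/def2-TZVP the calculation gives 0.1 kcal/mol, a gap of 0.5 kcal/mol, inside the margin.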